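Groups at the reacting atoms, read off the drawing: `C[C:1](=[O:8])[O:5][CH2:6][CH2:9]CCl>>C[C:1]([OH:8])=[O:5].ClC[CH:9]=[CH2:6]`. As drawn, from left to right, this step is an ester pyrolysis (syn elimination of an acid from a carboxylic or carbonic ester). The left side is one molecule, an acetate ester. C1 is its carbonyl carbon: it carries a methyl group, is double-bonded to O8 and single-bonded to O5. O5 links to C6, a methylene carbon. C6 is bonded to C9, another methylene carbon, and C9 bears H9 and a chloromethyl group. The right side is two molecules, acetic acid and allyl chloride. In the acid, O8 carries the former H9 and O5 is the carbonyl oxygen. In allyl chloride, C6 is the terminal methylene carbon of the alkene and C9 carries the chloromethyl group. New on the product side is H9-O8; gone are H9-C9 and C6-O5. C9-C6 rises to a double bond, O5-C1 rises to a double bond, and C1-O8 drops to a single bond. Both levels are run on one set of geometries, from B3LYP-D3(BJ)/def2-SVP; a reaction energy is the difference between the separate, relaxed molecules of the two sides; electronic energies in the gas phase are used throughout. The reaction energy of this step is 22.4 kcal/mol at B3LYP-D3(BJ)/def2-SVP, 18.9 kcal/mol at ωB97M-V/def2-TZVP: the reaction energy shifts by -3.5 kcal/mol. For this class (220 counted steps), the shift has a median of -2.0 kcal/mol, eight of ten from -3.3 kcal/mol to -0.9 kcal/mol; this step, one of those counted, lies under that span. With a further step of this class in hand, take 2.0 kcal/mol off the value at B3LYP-D3(BJ)/def2-SVP, and the result estimates that step's reaction energy at ωB97M-V/def2-TZVP, with a margin of 1.3 kcal/mol, that span's farthest reach from its median; the margin is on the shift between the two levels alone, not on how accurate either level is. This step by the rule: 22.4 kcal/mol less 2.0 kcal/mol comes to 20.4 kcal/mol, where ωB97M-V/def2-TZVP gives 18.9 kcal/mol, 1.5 kcal/mol away, outside the margin.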